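Let us take the bonds that have to be made and broken, and you can read them off the drawing: `[c:6]1c(N(C(=O)c2c(cccc2)O)C[CH:7]=[CH2:8])c(F)cc(-c2ccc(cc2Cl)Cl)c1>>c1c(c2[c:6]([C@@H:7]([CH2:8])CN2C(=O)c2ccccc2O)cc1-c1c(cc(Cl)cc1)Cl)F`. One bond forms, C7-C6. Which bond breaks? None is drawn as breaking. C8-C7 becomes a single bond. The drawing shows an attack of an aryl radical on an allyl group that closes a five-membered ring.

What sits on the reacting atoms? C6 is the ring carbon with the unpaired electron, and one of its neighbours in that ring holds the nitrogen. The other ring neighbour of that nitrogen-bearing carbon holds a fluorine. The nitrogen also carries a benzoyl group with a hydroxyl on its ring. C7 is the inner carbon of the allyl group, and C8 is its methylene end. In the product, the unpaired electron stands on C8. The new ring in the product has five members, and the nitrogen is one of them.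

So you have four questions to settle. How close are C7 and C6 in the transition structure? How far has C8-C7 stretched there? How high does the barrier lie? And where does the energy of the product stand?

Take the double bond in the reactant, which shows C8-C7 measuring 1.32 Å at the reactant end. The transition state has C7-C6 at 2.28 Å at the transition state and a C8-C7 distance of 1.35 Å at the saddle. In the product you find a C7-C6 distance of 1.52 Å at the path's end and a C8-C7 distance of 1.48 Å at the path's product end.

Now for the energies: values are gas-phase free energy (Grimme's treatment of low modes, 298 K, 1 atm), measured from the reactant-side minimum. The source of both energies and geometries is a neural network potential named OrbMol v2. How high, then, is the climb? This step has a barrier of 3.7 kcal/mol. And the balance between the two sides? The step comes out with a reaction energy of -31.5 kcal/mol, from start to end of the path. The path was traced from one initial conformer. The potential imitates ωB97M-V with def2-TZVPD.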